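Let us start with the bonds, and you can check each one against the drawing `C/[CH:1]=[C:6](N)\[C:7](O)=[CH:4]\O>>C[CH:1]1[CH:4](O)[C:7](O)=[C:6]1N`. C4-C1 is the new bond that forms between the two ends of the carbon chain. C7-C4 drops to a single bond. C7-C6 rises to a double bond. C6-C1 drops to a single bond. What do you hold at the start? An open chain, `C/[CH:1]=[C:6](N)\[C:7](O)=[CH:4]\O`, in which C1 carries a methyl group, C6 an amino group, and C7 and C4 a hydroxyl group each. What do you hold at the end? The cyclobutene `C[CH:1]1[C:6](N)=[C:7](O)[CH:4]1O`, with the same four groups on the same four carbons. At the saddle point the reacting atoms C1, C6, C7 and C4 form a ring of four atoms.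

Now to the energies, and here you need a convention: barriers are counted from the minimum at the reactant end of the path; unless something else is named they are given in electronic energy, in the gas phase, at B3LYP-D3(BJ)/def2-SVP. The saddle point and the minima on both sides of it were optimised at that level, and every other level you meet below is a single point on those structures. How high is the climb from the open chain? For the geometry's own level the calculation finds a 38.0 kcal/mol barrier in electronic energy above the minimum at the reactant end of the path at B3LYP-D3(BJ)/def2-SVP in the gas phase. And where does the ring lie against the chain? The same level has a reaction energy in electronic energy between the minima at the two ends of the path at B3LYP-D3(BJ)/def2-SVP in the gas phase that comes to 12.8 kcal/mol.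

How does the number differ from level to level? Take the same level without its dispersion term to begin with. There you get a 38.4 kcal/mol barrier in electronic energy above the minimum at the reactant end of the path at B3LYP/def2-SVP//B3LYP-D3(BJ)/def2-SVP in the gas phase. Set against the geometry's own level, in electronic energy in the gas phase, the change from B3LYP-D3(BJ)/def2-SVP to B3LYP/def2-SVP//B3LYP-D3(BJ)/def2-SVP moves the barrier, counted from the minimum at the reactant end of the path, by 0.4 kcal/mol, which counts as about the same. The next level comes with another basis set, and it yields a 40.1 kcal/mol barrier in electronic energy above the minimum at the reactant end of the path at M06-2X/def2-TZVP//B3LYP-D3(BJ)/def2-SVP in the gas phase. What is the shift here? In electronic energy in the gas phase, the change from B3LYP-D3(BJ)/def2-SVP to M06-2X/def2-TZVP//B3LYP-D3(BJ)/def2-SVP raises the barrier, counted from the minimum at the reactant end of the path, by 2.1 kcal/mol. For the ring against the chain, this level has a reaction energy in electronic energy between the minima at the two ends of the path at M06-2X/def2-TZVP//B3LYP-D3(BJ)/def2-SVP in the gas phase that comes to 10.6 kcal/mol. One level remains, and for the climb it returns a 38.5 kcal/mol barrier in electronic energy above the minimum at the reactant end of the path at ωB97M-V/def2-TZVP//B3LYP-D3(BJ)/def2-SVP in the gas phase. As for its shift, in electronic energy in the gas phase, the change from B3LYP-D3(BJ)/def2-SVP to ωB97M-V/def2-TZVP//B3LYP-D3(BJ)/def2-SVP moves the barrier, counted from the minimum at the reactant end of the path, by 0.5 kcal/mol, which counts as about the same. Its word on the two ends of the path is a reaction energy in electronic energy between the minima at the two ends of the path at ωB97M-V/def2-TZVP//B3LYP-D3(BJ)/def2-SVP in the gas phase that comes to 8.9 kcal/mol.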